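Look first at who sits where in `FC(F)(F)[C:7]([O:2][C@@H:4](c1ccc(Cl)cc1)[CH:3]=[CH2:6])=[NH:1]>>FC(F)(F)[C:7](=[O:2])[NH:1][CH2:6]/[CH:3]=[CH:4]\c1ccc(Cl)cc1`. C7 carries a trifluoromethyl group, is singly bonded to O2 and doubly bonded to N1. C4 carries a chlorophenyl ring and stands next to C3, whose double bond runs to the end carbon C6. As drawn, from left to right, this step is a [3,3]-sigmatropic rearrangement of an allylic imidate to an amide (the Overman type). What must change? N1-C6 forms and O2-C4 breaks; C7-O2 and C4-C3 each rise to a double bond, while N1-C7 and C3-C6 each drop to a single bond. At the transition state the reacting atoms form a ring of six atoms, a chair.

What might you expect from the structures alone? The forecaster reasoned that the trifluoromethyl group would make C7 more electrophilic and lower the barrier. It reasoned that the chlorophenyl ring would assist the breaking of O2-C4. The forecaster expected a penalty too, since the cis alkene of the product should put the aryl ring axial in the chair. The forecaster concluded that this balance of help and penalty would fix the barrier. For the energy of the whole step, the forecaster reasoned that trading a carbon-nitrogen double bond and a carbon-oxygen single bond for a carbon-oxygen double bond and a carbon-nitrogen single bond would pay strongly. It expected a further gain from bringing the alkene into conjugation with the aryl ring, though the cis geometry should twist the ring and return only part of that gain. The forecaster concluded that the step would run clearly downhill.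

Now fix the ground for every number you will meet: unless something else is named, an energy here is an electronic energy at ωB97M-V/def2-TZVP on geometries from B3LYP-D3(BJ)/def2-SVP in the gas phase and a barrier is counted from the reactant at its lowest located minimum. How high is the saddle point, then? The calculation arrives at a barrier of 35.9 kcal/mol above the reactant at its lowest located minimum, in electronic energy at ωB97M-V/def2-TZVP//B3LYP-D3(BJ)/def2-SVP in the gas phase. On this climb, the blind forecast of 28.0 kcal/mol for the barrier in electronic energy above the reactant at its lowest located minimum at ωB97M-V/def2-TZVP//B3LYP-D3(BJ)/def2-SVP in the gas phase turned out 7.9 kcal/mol too low.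

But which energy do you mean by "the barrier"? The next kind brings a barrier of 34.8 kcal/mol above the reactant at its lowest located minimum, in electronic energy with zero-point energy at ωB97M-V/def2-TZVP//B3LYP-D3(BJ)/def2-SVP in the gas phase. And what is the enthalpy of activation? It is the heat you must supply at constant pressure to carry the molecule up to the saddle point. Here the saddle point stands at a barrier of 34.4 kcal/mol above the reactant at its lowest located minimum, in enthalpy at ωB97M-V/def2-TZVP//B3LYP-D3(BJ)/def2-SVP in the gas phase. Free energy comes next, with a barrier of 36.6 kcal/mol above the reactant at its lowest located minimum, in free energy (harmonic, 1 atm) at ωB97M-V/def2-TZVP//B3LYP-D3(BJ)/def2-SVP in the gas phase. Treating the low modes after Grimme yields a barrier of 35.8 kcal/mol above the reactant at its lowest located minimum, in free energy (low modes after Grimme, 1 atm) at ωB97M-V/def2-TZVP//B3LYP-D3(BJ)/def2-SVP in the gas phase. Now take the other standard state, and you read a barrier of 35.8 kcal/mol above the reactant at its lowest located minimum, in free energy (low modes after Grimme, 1 M) at ωB97M-V/def2-TZVP//B3LYP-D3(BJ)/def2-SVP in the gas phase. The harmonic treatment stands there at a barrier of 36.6 kcal/mol above the reactant at its lowest located minimum, in free energy (harmonic, 1 M) at ωB97M-V/def2-TZVP//B3LYP-D3(BJ)/def2-SVP in the gas phase.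

From where do you count? The minimum at the reactant end of the path is a starting point of its own, and from it you find a barrier of 35.6 kcal/mol above the minimum at the reactant end of the path, in electronic energy at ωB97M-V/def2-TZVP//B3LYP-D3(BJ)/def2-SVP in the gas phase.

Where does the step lead? The path ends with a reaction energy that comes to -17.7 kcal/mol between the minima at the two ends of the path, in electronic energy at ωB97M-V/def2-TZVP//B3LYP-D3(BJ)/def2-SVP in the gas phase. The geometry method gives a reaction energy that comes to -21.9 kcal/mol between the minima at the two ends of the path, in electronic energy at B3LYP-D3(BJ)/def2-SVP in the gas phase. Another count gives a reaction energy that comes to -17.4 kcal/mol between the reactant and the product, each at its lowest located minimum, in electronic energy at ωB97M-V/def2-TZVP//B3LYP-D3(BJ)/def2-SVP in the gas phase. The blind forecast of -17.0 kcal/mol for the reaction energy in electronic energy between the reactant and the product, each at its lowest located minimum at ωB97M-V/def2-TZVP//B3LYP-D3(BJ)/def2-SVP in the gas phase turned out 0.4 kcal/mol too high, which counts as a hit.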